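On the board we have two small molecules, an imine with a methyl group on nitrogen and a terminal methylene, and a formamidine with an amino group on its central carbon: `C[N:9]=[CH2:5].[H]/N=[CH:2]\[NH2:4]>>[H]/N=[CH:2]\[N:9](C)[CH2:5][NH2:4]`. Partner A is `[CH2:5]=[N:9]C`, which bears C5 and N9, and partner B is `[H]/N=[CH:2]\[NH2:4]`, which bears C2 and N4. As drawn, C5-N4 forms, N9-C2 forms and N4-C2 breaks, and the reacting atoms form a ring of four atoms at the transition state. Where the two molecules meet, the reactant end of the path is one complex in which the two partners lie side by side.

Reactant end of the path, transition state, product end: in that order, the Wiberg orders (IAO basis, at B3LYP-D3(BJ)/def2-SVP) of the bonds that change: C5-N4 0.00, 0.72, 1.02; N9-C2 0.01, 0.38, 1.15; N4-C2 1.20, 0.79, 0.01; C5-N9 1.99, 1.22, 0.99.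

C5-N4 joins the methylene carbon of the imine to the amino nitrogen of the formamidine, and N9-C2 joins the imine nitrogen to the formamidine carbon; among the bonds that form or break the one furthest along at the transition state is C5-N4, which forms, at 71% of its change in bond order; the one least far along is N9-C2, which forms, at 32%. Over the bonds that form or break (C5-N4, N9-C2 and N4-C2), and not over those that only change their order, the synchronicity at the transition state comes to 0.72; at 1 all of them would have gone through the same share of their change in bond order. The amino group has to come away from C2 while both molecules bend into the ring, and to reach its shape at the transition state partner B needs 24.7 kcal/mol of electronic energy and partner A 16.5 kcal/mol at B3LYP-D3(BJ)/def2-SVP in the gas phase: the larger part of the distortion is partner B's. Between them the calculation finds an electronic interaction energy of 8.4 kcal/mol between the two distorted partners at the transition state at B3LYP-D3(BJ)/def2-SVP in the gas phase.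

The IAO charges on the labelled atoms, at B3LYP-D3(BJ)/def2-SVP, in e, again at the reactant end of the path, the transition state and the product end: C5 -0.11, -0.01, -0.02; N9 -0.24, -0.44, -0.19; C2 0.13, 0.14, 0.12; N4 -0.49, -0.32, -0.56.

N9 is the nitrogen that carries the methyl group, and N4 is the amino nitrogen that changes its carbon neighbour; N9 is more negative at the transition state than at either end of the path: by 0.20 e than at the reactant end, by 0.25 e than at the product end; N4 is more positive at the transition state than at either end of the path: by 0.17 e than at the reactant end, by 0.24 e than at the product end. The Wiberg orders of an atom's own changing bonds, summed at the reactant end of the path, then at the transition state, then at the product end: N9 (N9-C2 and C5-N9): 2.00, 1.60, 2.14, with its lowest value at the transition state; N4 (C5-N4 and N4-C2): 1.20, 1.51, 1.03, with its highest value at the transition state. Lowest at the transition state, by 0.10 or more against both ends, in 95, neither lowest nor highest by that much in 5, highest in 0: that is how the sum of the orders of an atom's changing bonds stands in every 100 labelled atoms, in the steps computed for this set as this one was, that have two or more such bonds and are more negative at the transition state than at either end of the path; N9 is among the 95 with the lowest sum at the transition state. For the passage through the ring of C5, N9, C2 and N4 we arrive at a barrier of 52.0 kcal/mol in electronic energy above the separated molecules at ωB97M-V/def2-TZVP//B3LYP-D3(BJ)/def2-SVP in the gas phase.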